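Start at the reactant end of the path, before any bond has started to change. The step as drawn: `CCOC(=O)[C:6](C(=[OH+])[CH:2]=[CH2:4])=[CH2:3]>>CCOC(=O)[C:6]1=C(O)[CH+:2][CH2:4][CH2:3]1`. The step drawn here, read from left to right, is a Nazarov cyclisation.

For my own later reading, I'll walk through the atoms one by one. The reactant, `[CH2:4]=[CH:2]C(=[OH+])[C:6](=[CH2:3])C(=O)OCC`, is a cation: a ketone protonated on its oxygen, with the formal positive charge drawn on that oxygen. Along the carbon chain, C3, a methylene end, is doubly bonded to C6. C6 is singly bonded to the carbonyl carbon, which carries no label. That carbon is singly bonded to C2, and C2, which holds one hydrogen, is doubly bonded to C4, the other methylene end. So there are five carbons in a row, with the protonated carbonyl in the middle and a double bond on each flank.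

Now the substituents. The one group on the chain beyond the oxygen is an ethyl ester group, attached to C6 through its own carbonyl carbon. C2 holds a hydrogen in the matching position on the other flank. C3 and C4 carry hydrogens alone, and C3 is the neighbour of the ester-bearing carbon.

Next, the bonds. The two ends of the chain meet, and C4-C3 forms; it is the one new bond of the step, and nothing breaks outright. C4-C2 drops to a single bond. C6-C3 drops to a single bond as well. Those three are the labelled bonds to keep an eye on.

The product, `CCOC(=O)[C:6]1=C(O)[CH+:2][CH2:4][CH2:3]1`, is a ring of five carbons: C3, C4, C2, the former carbonyl carbon and C6. The oxygen is now a hydroxyl group, singly bonded to the former carbonyl carbon, and that carbon is doubly bonded to C6 inside the ring. The formal positive charge is drawn on C2, which still holds its one hydrogen and sits next to the hydroxyl-bearing carbon. C3 and C4 are now ring methylene groups bonded to each other. The ester group stays on C6, at the ring double bond. Reactant and product are isomers, each a monocation.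

A bond's progress is the share made of its change in Wiberg bond order from end to end of the path; the energies, electronic, in the gas phase, at B3LYP-D3(BJ)/def2-SVP, count from the minimum at the reactant end of the path. This step's barrier is 22.0 kcal/mol and its reaction energy +0.4 kcal/mol. At the saddle point C4-C3 measures 2.07 Å (bond order 0.46). The 34 steps of its class, computed alike, have a median of 45% for how far the forming bond has come at the saddle point, and eight of ten lie between 36% and 51%; here it is 45%: this step lies inside that span. Of these steps the half with a reaction energy of -2.8 kcal/mol or under has its saddle points at a median of 38%, the other half at 48%: in this class the bonds have come less far at the saddle points of the steps with the lower reaction energies; this step is of the half with the higher reaction energies. Its class beside two others computed alike, in the order of their median reaction energies; each gives that median and the median of how far the bonds have come at the saddle points: 45 steps of the kind an addition of a singlet carbene to an alkyne (a cyclopropene forms): -66.8 kcal/mol, 26%; 142 steps of the kind a loss of carbon dioxide from a beta-lactone ([2+2] cycloreversion to an alkene): -14.7 kcal/mol, 59%; this step's own class, 34 steps: -2.8 kcal/mol, 45%.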